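`CC(C)[N:4]=[C:1]=O.C[CH:6]=O`

The ring in which the bonds change holds four reacting atoms at the saddle point, C1, C6, H6 and N4, and the reaction as drawn is `CC(C)[N:4]=[C:1]=O.C[CH:6]=O>>CC(C)[NH:4][C:1](=O)[C:6](C)=O`. A carbon-carbon bond forms, a hydrogen-nitrogen bond forms, a carbon-hydrogen bond breaks and a carbon-nitrogen double bond becomes a single bond: this step and the other members of its class, steps that start from two molecules, taken from a public data set and computed anew, share this pattern of bonds. The class takes in which changing bonds share an atom and leaves out all else in a structure; in size the members go up to 10 non-hydrogen atoms.

One molecule, `CC(C)[N:4]=[C:1]=O`, is isopropyl isocyanate. Its N4 bears the isopropyl group through a secondary carbon and is double-bonded to C1, and C1 carries a doubly bonded oxygen as its second substituent. The other molecule, `C[CH:6]=O`, is acetaldehyde. Its carbonyl carbon C6 bears a methyl group, a doubly bonded oxygen and the hydrogen H6. The new bond C1-C6 forms between the isocyanate carbon and the carbonyl carbon of the aldehyde. The C6-H6 bond breaks, and the former H6 is bonded to N4 in the new bond N4-H6. N4-C1 drops to a single bond. The product `C[C:6](=O)[C:1](=O)[NH:4]C(C)C` is an amide with a ketone carbonyl on its acyl carbon: C1 now bears N4, C6 and its oxygen, C6 bears C1, the methyl group and its oxygen, and N4 bears the isopropyl group, the former H6 and C1.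

One level throughout, B3LYP-D3(BJ)/def2-SVP, gas phase, geometries and harmonic frequencies included; in this class two molecules meet at the saddle point; each barrier is taken from the separated molecules. At absolute zero the vibrations still hold energy, the zero-point energy; its change up to the saddle point corrects the electronic barrier. For this step the calculation gives 64.9 kcal/mol in electronic energy and 62.4 kcal/mol with zero-point energy: its correction is -2.5 kcal/mol. 75 of this class's steps give a median correction of -1.8 kcal/mol; their middle four fifths span -2.5 kcal/mol to -0.5 kcal/mol; the step told here lies at the lower end of that range. The rule to carry over: electronic barrier less 1.8 kcal/mol gives the barrier with zero-point energy, within 1.3 kcal/mol for at least four in five counted steps. 64.9 kcal/mol less 1.8 kcal/mol leaves 63.1 kcal/mol; computed: 62.4 kcal/mol; the gap, 0.7 kcal/mol, lies inside the margin.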